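`Fc1c(F)c(F)c(/[CH:3]=[CH:1]/[CH2:8][O:6][C:5]#[N:9])c(F)c1F`

The bonds that change in this case all lie in one ring of six atoms at the transition state: C3, C1, C8, O6, C5 and N9. The reactant is `Fc1c(F)c(F)c(/[CH:3]=[CH:1]/[CH2:8][O:6][C:5]#[N:9])c(F)c1F`, in which the cyanate group hangs from the methylene carbon C8 through O6, and C8 is joined through C1 to C3, the alkene carbon that bears the pentafluorophenyl ring. The product is `Fc1c(F)c(F)c([C@@H:3]([N:9]=[C:5]=[O:6])[CH:1]=[CH2:8])c(F)c1F`, an allylic isocyanate with nitrogen on C3 and a terminal alkene. Reading one drawing against the other gives the list of events. N9-C3 forms. O6-C8 breaks. C5-O6 rises to a double bond, and so does C8-C1, while N9-C5 goes from triple to double and C1-C3 drops to a single bond. One bond forms and one breaks; the other four only shift their order around the ring.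

The drawings leave several things open. Do the making of the bond to nitrogen and the loss of the bond to oxygen go together, or one after the other? Where on the path does the transition state lie? How high is it?

Two conventions are needed for what comes next. For the energies, unless something else is named, an energy here is an electronic energy at B3LYP-D3(BJ)/def2-SVP in the gas phase, and a barrier is counted from the minimum at the reactant end of the path. For the bonds, by bond order is meant the Wiberg bond order in the IAO basis.

The place to look at on the way from the reactant end is the top of the energy profile, and there the two ends of the allyl unit: how long has the link from C8 to oxygen become, and how close has nitrogen come to C3? The calculation finds that at 32% of the stretch of the path in which the bonds change the electronic energy at B3LYP-D3(BJ)/def2-SVP in the gas phase is 13.5 kcal/mol above the minimum at the reactant end of the path, with N9-C3 at 2.47 Å (bond order 0.16), O6-C8 at 2.09 Å (0.30). This point is the saddle point itself, and the path's own height is accordingly a 13.5 kcal/mol barrier in electronic energy above the minimum at the reactant end of the path at B3LYP-D3(BJ)/def2-SVP in the gas phase. A single-point energy on the same geometries yields an 18.5 kcal/mol barrier in electronic energy above the minimum at the reactant end of the path at ωB97M-V/def2-TZVP//B3LYP-D3(BJ)/def2-SVP in the gas phase. What is shown by these two values is the electronic energy only; no free energy and no rate is at hand for this case.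

Beyond the saddle point the thing to watch is the same pair of contacts close to the product end, where the isocyanate group is attached at C3 and the oxygen has left C8. In the computed path, at 98% of the stretch of the path in which the bonds change the electronic energy at B3LYP-D3(BJ)/def2-SVP in the gas phase is 11.4 kcal/mol below the minimum at the reactant end of the path, with N9-C3 at 1.52 Å (bond order 0.87), O6-C8 at 2.86 Å (0.01).

There remains the question of sequence, which is settled over the whole path and for these two bonds alone: along the path N9-C3 lags behind O6-C8.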